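Here is the reaction as drawn, and you begin with the groups on and next to its reacting atoms: `COC(=O)[C:4]1=[C:6](C(OC)OC)[O:1][C:8](=[O:7])[C:9]1=[O:2]>>COC(=O)[C:4]([C:6](C(OC)OC)=[O:1])=[C:9]=[O:2].[C-:8]#[O+:7]`. As drawn, from left to right, this step is a loss of carbon monoxide from a furan-2,3-dione to an alpha-oxoketene.

What stands on the left? One molecule with a five-membered ring of one oxygen and four carbons. O1 is the ring oxygen, bonded to C6 and C8. C8 carries O7 as a carbonyl oxygen, and its neighbour C9 carries O2 in the same way. C9 is bonded to C4, and C4 is joined to C6 by the double bond of the ring. What hangs on that double bond? C4 bears a methyl ester group, and C6 bears a dimethoxymethyl group: one carbon with two methoxy groups and one hydrogen.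

What stands on the right? Two molecules. One is the open-chain alpha-oxoketene, which holds every atom of the reactant except C8 and O7. The other is carbon monoxide, C8 and O7 alone, drawn with a triple bond, a formal minus charge on C8 and a formal plus charge on O7.

Which bonds are gone? O1-C8 breaks and C8-C9 breaks, two bonds, both to C8. Which are new? No two atoms that were apart become bonded. C9-C4 rises to a double bond, O1-C6 rises to a double bond, and C4-C6 drops to a single bond. O1 ends as the oxygen of a ketone carbonyl on C6, and C9 is the ketene carbon, with double bonds to C4 and O2.

All energies are electronic energies in the gas phase; reaction energies are differences between the separate, relaxed molecules of the two sides; the two levels differ in how the energy is computed, not in the structures: the geometries are those of B3LYP-D3(BJ)/def2-SVP. The reaction energy of this step is 15.9 kcal/mol at B3LYP-D3(BJ)/def2-SVP, 9.7 kcal/mol at B3LYP-D3(BJ)/def2-TZVP, a shift of -6.2 kcal/mol. For this class (350 counted steps), shifts run from -7.7 kcal/mol to -6.1 kcal/mol in eight cases of ten, with a median of -6.6 kcal/mol; this step is among those counted and lies inside that span. Given a further step of the class, the estimate of the reaction energy at B3LYP-D3(BJ)/def2-TZVP is the value at B3LYP-D3(BJ)/def2-SVP less 6.6 kcal/mol, allowing 1.1 kcal/mol, that span's farthest reach from its median; such a margin covers the move from one level to the other and says nothing of the error left at the second. For this step the rule yields 15.9 kcal/mol less 6.6 kcal/mol, that is 9.3 kcal/mol, against 9.7 kcal/mol at B3LYP-D3(BJ)/def2-TZVP, 0.4 kcal/mol away, inside the margin.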